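Which groups sit on the reacting atoms, and which sit next to them? The drawing has to be read before anything else is claimed: `C[C:8]1=[C:9](C=O)[C@H:5]2CC[C@@H:6]1[C:1]2=[O:4]>>C[C:8]1=[CH:6]CC[CH:5]=[C:9]1C=O.[C-:1]#[O+:4]`.

C1 carries O4 as a ketone carbonyl group and spans C5 and C6 as a one-atom bridge. C5 is bonded to C9, and C9 carries the aldehyde group. C6 is bonded to C8, and C8 carries the methyl group. C8 and C9 are drawn with a double bond between them. Two methylene groups also link C5 to C6, and each of C5 and C6 bears one hydrogen.

What does the right-hand side demand? C5-C1 and C6-C1 break, and C1 leaves with O4 as carbon monoxide. C5-C9 rises to a double bond. C8-C6 rises to a double bond. C9-C8 drops to a single bond. C1-O4 is drawn double on the left and triple on the right. The aldehyde group stays on C9 and the methyl group stays on C8. The step drawn here, read from left to right, is a cheletropic loss of carbon monoxide from a cyclic ketone to a diene.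

So much can be read from the drawing; the rest has to be earned. What would one expect from the structures alone? The forecaster reasoned that the aldehyde group would lower the energy of the forming diene, and that the barrier should be on the low side. The forecaster argued that partial allylic character should develop at C5 and C6 as the bonds to C1 lengthened. It reasoned, mistakenly, that such character at C5 would spread through C9 into the aldehyde carbonyl; C9 is the middle carbon of the allyl unit, so that character spreads to C8 instead. It expected only weak help at C6 from the methyl group. The forecaster concluded that C5-C1 should lengthen ahead of C6-C1. It pictured a concerted path through a single transition state with no intermediate. The forecaster judged that a strongly exothermic step with a low barrier should have an early transition state.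

What has to be known to test all this? How high the path climbs, where its top lies, and how the bonds to C1 move.

Every number needs its terms. Unless something else is named, an energy here is an electronic energy at B3LYP-D3(BJ)/def2-SVP in the gas phase, and a barrier is counted from the minimum at the reactant end of the path. By bond order is meant the Wiberg bond order in the IAO basis, by charge the IAO charge.

Now the path, from the reactant end. The pair to watch is C5-C1 and C6-C1, with the energy beside them. 24% into the stretch of the path in which the bonds change, the electronic energy at B3LYP-D3(BJ)/def2-SVP in the gas phase stands at 22.1 kcal/mol above the minimum at the reactant end of the path; C5-C1 is 1.68 Å long (bond order 0.82), C6-C1 is 1.96 Å long (0.61).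

Where does the transition state lie along this stretch? The transition state lies at 52% of the stretch of the path in which the bonds change. What do the same two bonds look like at that place? 52% into the stretch of the path in which the bonds change, the electronic energy at B3LYP-D3(BJ)/def2-SVP in the gas phase stands at 34.0 kcal/mol above the minimum at the reactant end of the path; C5-C1 is 2.01 Å long (bond order 0.44), C6-C1 is 2.23 Å long (0.32).

How high is that saddle point, counted as a barrier? The calculation gives a barrier in electronic energy above the minimum at the reactant end of the path at B3LYP-D3(BJ)/def2-SVP in the gas phase that comes to 34.0 kcal/mol. Beside it stands a barrier in electronic energy above the minimum at the reactant end of the path at ωB97M-V/def2-TZVP//B3LYP-D3(BJ)/def2-SVP in the gas phase that comes to 36.8 kcal/mol. The blind forecast of 17.0 kcal/mol for the barrier in electronic energy above the minimum at the reactant end of the path at B3LYP-D3(BJ)/def2-SVP in the gas phase came out 17.0 kcal/mol too low.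

Next, the position of that transition state. The blind forecast that the transition state would be early does not hold: judged by how far the bond changes have come, the transition state is central.

Do the two bonds to C1 change together, or one after the other? Each bond needs its own mark on the path. C5-C1 is half changed at 51% of the stretch of the path in which the bonds change. C6-C1 is half changed at 40% of that stretch. That leaves the sequence itself. The blind forecast that C5-C1 would change before C6-C1 along the path has the numbers leaning against it: they put C6-C1 ahead, though not by enough on every measure for a firm call.

And the path as a whole? The forecast that the path would run in one stage holds: along the path the bonds change in one stage.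

Past the saddle point, what remains of the two bonds to C1? The same pair is the thing to look at once more. 97% into the stretch of the path in which the bonds change, the electronic energy at B3LYP-D3(BJ)/def2-SVP in the gas phase stands at 20.1 kcal/mol above the minimum at the reactant end of the path; C5-C1 is 2.56 Å long (bond order 0.06), C6-C1 is 2.68 Å long (0.05). At 97% of that stretch the path is not yet at its end: the energy there lies 11.8 kcal/mol above the minimum at the product end of the path. The step carries an 8.3 kcal/mol reaction energy in electronic energy between the minima at the two ends of the path at B3LYP-D3(BJ)/def2-SVP in the gas phase. At this level the step is uphill, so the forecaster's guess that it would be strongly exothermic does not hold.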